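Look at which groups sit on the reacting atoms in `COC[CH2:3][OH:6].C/[N:9]=[CH:7]/C1OCCO1>>COC[CH:3]=[O:6].C[NH:9][CH2:7]C1OCCO1`. C3 carries the oxygen O6 with its hydrogen H6, the hydrogen H3, and a methylene carbon that bears a methoxy group. N9 carries a methyl group, and C7, at the other end of the carbon-nitrogen double bond, carries a five-membered ring with two oxygens. What has to happen? The bonds H3-C3 and O6-H6 break, while H3-C7 and H6-N9 form. C3-O6 rises to a double bond and C7-N9 drops to a single bond. The step drawn here, read from left to right, is an uncatalysed transfer of two hydrogens from an alcohol to an imine.

The saddle point and the minima on both sides were optimised at B3LYP-D3(BJ)/def2-SVP, and every other level you meet here is a single point on those geometries. So what is open? How high is the barrier at each level, what is the reaction energy at each, and how far do the numbers differ from level to level? Unless something else is named, an energy here is an electronic energy at B3LYP-D3(BJ)/def2-SVP in the gas phase and a barrier is counted from the separated molecules.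

Start with the level of the geometry. For the saddle point, the calculation finds a barrier of 19.6 kcal/mol above the separated molecules, in electronic energy at B3LYP-D3(BJ)/def2-SVP in the gas phase. For the two sides of the step, you have a reaction energy that comes to -5.5 kcal/mol between the separate, relaxed molecules of the two sides, in electronic energy at B3LYP-D3(BJ)/def2-SVP in the gas phase.

Now take the single points, one functional after another. What does ωB97X-D/def2-SVP say? Its computed saddle point stands at a barrier of 23.3 kcal/mol above the separated molecules, in electronic energy at ωB97X-D/def2-SVP//B3LYP-D3(BJ)/def2-SVP in the gas phase. The two sides are separated by a reaction energy that comes to -6.4 kcal/mol between the separate, relaxed molecules of the two sides, in electronic energy at ωB97X-D/def2-SVP//B3LYP-D3(BJ)/def2-SVP in the gas phase. With B3LYP-D3(BJ)/def2-SVP as the reference, ωB97X-D/def2-SVP//B3LYP-D3(BJ)/def2-SVP gives a barrier, counted from the separated molecules, that is 3.7 kcal/mol higher, in electronic energy in the gas phase.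

Change only the basis set and you arrive at ωB97X-D/def2-TZVP. Here you get a barrier of 29.5 kcal/mol above the separated molecules, in electronic energy at ωB97X-D/def2-TZVP//B3LYP-D3(BJ)/def2-SVP in the gas phase. For the two sides, the computed figure is a reaction energy that comes to -3.9 kcal/mol between the separate, relaxed molecules of the two sides, in electronic energy at ωB97X-D/def2-TZVP//B3LYP-D3(BJ)/def2-SVP in the gas phase. With B3LYP-D3(BJ)/def2-SVP as the reference, ωB97X-D/def2-TZVP//B3LYP-D3(BJ)/def2-SVP gives a barrier, counted from the separated molecules, that is 9.9 kcal/mol higher, in electronic energy in the gas phase.

Turn to a second functional, again with two basis sets, and begin with M06-2X/6-31G(d). On the same structures you now read a barrier of 27.5 kcal/mol above the separated molecules, in electronic energy at M06-2X/6-31G(d)//B3LYP-D3(BJ)/def2-SVP in the gas phase. The two sides come with a reaction energy that comes to -4.8 kcal/mol between the separate, relaxed molecules of the two sides, in electronic energy at M06-2X/6-31G(d)//B3LYP-D3(BJ)/def2-SVP in the gas phase. With B3LYP-D3(BJ)/def2-SVP as the reference, M06-2X/6-31G(d)//B3LYP-D3(BJ)/def2-SVP gives a barrier, counted from the separated molecules, that is 7.9 kcal/mol higher, in electronic energy in the gas phase.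

And with M06-2X/6-311+G(d,p)? The saddle point now comes with a barrier of 30.9 kcal/mol above the separated molecules, in electronic energy at M06-2X/6-311+G(d,p)//B3LYP-D3(BJ)/def2-SVP in the gas phase. Its partner for the two sides is a reaction energy that comes to -2.1 kcal/mol between the separate, relaxed molecules of the two sides, in electronic energy at M06-2X/6-311+G(d,p)//B3LYP-D3(BJ)/def2-SVP in the gas phase. With B3LYP-D3(BJ)/def2-SVP as the reference, M06-2X/6-311+G(d,p)//B3LYP-D3(BJ)/def2-SVP gives a barrier, counted from the separated molecules, that is 11.3 kcal/mol higher, in electronic energy in the gas phase.

One level remains, ωB97M-V/def2-TZVP. For the saddle point, you find a barrier of 31.4 kcal/mol above the separated molecules, in electronic energy at ωB97M-V/def2-TZVP//B3LYP-D3(BJ)/def2-SVP in the gas phase. For the two sides, the calculation has a reaction energy that comes to -2.9 kcal/mol between the separate, relaxed molecules of the two sides, in electronic energy at ωB97M-V/def2-TZVP//B3LYP-D3(BJ)/def2-SVP in the gas phase. With B3LYP-D3(BJ)/def2-SVP as the reference, ωB97M-V/def2-TZVP//B3LYP-D3(BJ)/def2-SVP gives a barrier, counted from the separated molecules, that is 11.8 kcal/mol higher, in electronic energy in the gas phase.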